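`C1=C(/C=C/c2ccncc2)COc2cc[c:3]([I:4])cc21.[Cu:1]<-1(<-[n]2c(-c3[n]1cccc3)cccc2)[N:2]1C(CCC1)=O`

The organic partner here is an aryl iodide, with I4 on C3 of a benzene ring fused to a six-membered ring holding an oxygen, and a pyridine ring joined to that second ring through an alkene link. You asked what it takes for this molecule to add to copper, and here is the step: `C1=C(/C=C/c2ccncc2)COc2cc[c:3]([I:4])cc21.[Cu:1]<-1(<-[n]2c(-c3[n]1cccc3)cccc2)[N:2]1C(CCC1)=O>>[Cu:1]<-1([N:2]2CCCC2=O)([c:3]2ccc3OCC(=Cc3c2)/C=C/c2ccncc2)(<-[n]2ccccc2-c2cccc[n]21)[I:4]`. At the start the aryl halide lies beside the complex and is not bound to Cu1, so the barrier holds its whole approach. The two drawn molecules lie together as one complex at the start. In kind, the step is an oxidative addition of an aryl halide to a neutral copper complex. The ligands of Cu1 at the start include bipyridine and a deprotonated pyrrolidinone. Energies and structures come from the neural network potential OrbMol v2. By the drawing, Cu1-C3 and Cu1-I4 form, and C3-I4 breaks. All three points were computed with paired spins, as a singlet.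

The forecaster saw the drawing, the kind of step, the method and a note on the starting form, but no number. The forecaster reasoned that the amidate nitrogen, a strong donor, and the bipyridine kept the metal rich in electrons, able to push charge into the antibonding orbital of the C3-I4 bond, and that iodine was the easiest halide to break. Against this it set the reluctance of copper to give up its tightly held d electrons, and it placed the crowded five-coordinate product above the start. The ether oxygen para to C3 looked like a weak donor that disfavoured attack by the metal, while the pyridyl arm seemed too remote to matter. Any dispersion contact between the aryl iodide and the complex at the start, it thought, would be lost as the geometry tightened, pushing the barrier up in the gas phase. It reasoned that an uphill step pointed to a late saddle, with the bond from Cu1 to C3 almost formed and the C3-I4 bond stretched well past its normal length.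

Now for the calculation. C3-I4 measures 2.42 Å in the transition structure, against 2.09 Å in the reactant form and 3.05 Å in the product form. The guess for C3-I4 at the saddle point, 2.40 Å, proved 0.02 Å too short. Cu1-C3 runs from 2.07 Å in the transition state to 1.91 Å in the product form. The guess for Cu1-C3 at the transition state, 2.03 Å, lay 0.04 Å too short. At the saddle point Cu1-I4 is 2.53 Å, in the product form 2.49 Å. At the transition state Cu1-N2 is 1.97 Å, in the product form 1.90 Å. OrbMol v2 was fitted to ωB97M-V/def2-TZVPD, and a small network trained at this level on similar steps corrected the electronic energies. At the transition state the angle C3-Cu1-I4 is 62°, in the product form 87°. Gas-phase electronic energy is meant, measured from the first minimum. The climb to the transition state is a barrier that comes to 25.9 kcal/mol. Just one starting conformer and arrangement of the partners was followed. The step ends 20.9 kcal/mol above its start. That leaves an activation barrier of 5.0 kcal/mol for the way back. On the barrier the forecaster gave 26.0 kcal/mol, which is 0.1 kcal/mol too high. On the end minus the start the forecaster gave 10.0 kcal/mol, which is 10.9 kcal/mol too low. The other steps of the cycle were not calculated. At the end of this step one nitrogen of the chelating ligand is held only loosely by copper.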